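As drawn, `CC(C)(C)[CH2:1][N+:7]#[C-:9]` carries an isocyano group on a methylene carbon, C1, and the neighbour of C1 on the other side is a quaternary carbon with three methyl groups. N7 bears the formal positive charge and the terminal C9 the negative one. In the product `CC(C)(C)[CH2:1][C:9]#[N:7]` the same two atoms are turned round. C1-N7 breaks and C1-C9 forms, and nothing else in the skeleton is touched.

How high should the climb be? The forecaster pictured C1 bridging N7 and C9 on its way across. It reasoned that the migrating carbon would have to carry some positive character there, and that a primary carbon should bear this poorly. The forecaster judged that the tert-butyl group, one atom removed, would give C1 no help and should change the picture only slightly. The barrier was therefore expected to lie close to that of the simplest alkyl isocyanides.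

Which side should lie deeper? The forecaster argued from bond strengths that a carbon-carbon single bond next to a cyano group should be worth more than a carbon-nitrogen single bond to a charge-separated isocyano group. It thought that the alkyl group would hardly alter this difference.

A convention is needed before any energy is quoted: unless something else is named, an energy here is an electronic energy at ωB97M-V/def2-TZVP on geometries from B3LYP-D3(BJ)/def2-SVP in the gas phase, and a barrier is counted from the reactant at its lowest located minimum.

What does the climb come to in that convention? For the shift of C1 the calculation finds a 38.5 kcal/mol barrier in electronic energy above the reactant at its lowest located minimum at ωB97M-V/def2-TZVP//B3LYP-D3(BJ)/def2-SVP in the gas phase. The blind forecast of 38.0 kcal/mol for the barrier in electronic energy above the reactant at its lowest located minimum at ωB97M-V/def2-TZVP//B3LYP-D3(BJ)/def2-SVP in the gas phase lies 0.5 kcal/mol under the calculated value and counts as a hit.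

What of the energy set free between the two isomers? On the reaction energy, the blind forecast of -21.0 kcal/mol for the reaction energy in electronic energy between the separate, relaxed molecules of the two sides at ωB97M-V/def2-TZVP//B3LYP-D3(BJ)/def2-SVP in the gas phase lies 0.4 kcal/mol under the calculated value and counts as a hit.

From where else can the climb be counted? Taken from the end of the path itself, the same saddle point stands for a 38.5 kcal/mol barrier in electronic energy above the minimum at the reactant end of the path at ωB97M-V/def2-TZVP//B3LYP-D3(BJ)/def2-SVP in the gas phase.

What do other levels make of the same geometries? Side by side, with the saddle point and the minima on both sides kept as optimised at B3LYP-D3(BJ)/def2-SVP, the barrier in electronic energy above the reactant at its lowest located minimum in the gas phase comes to 44.3 kcal/mol at B3LYP-D3(BJ)/def2-SVP, 40.4 kcal/mol at M06-2X/6-31G(d), 45.2 kcal/mol at ωB97X-D/def2-SVP, 41.2 kcal/mol at ωB97X-D/def2-TZVP and 38.5 kcal/mol at ωB97M-V/def2-TZVP. Against the geometry's own level, going from B3LYP-D3(BJ)/def2-SVP to M06-2X/6-31G(d)//B3LYP-D3(BJ)/def2-SVP, in electronic energy in the gas phase, lowers the barrier, counted from the reactant at its lowest located minimum, by 3.9 kcal/mol. With another functional in the same basis, going from B3LYP-D3(BJ)/def2-SVP to ωB97X-D/def2-SVP//B3LYP-D3(BJ)/def2-SVP, in electronic energy in the gas phase, moves the barrier, counted from the reactant at its lowest located minimum, by 0.9 kcal/mol, which counts as about the same.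

What does a surrounding medium do? For the polar case, going from the gas phase to the SMD (solvation model based on density) continuum model of acetonitrile at B3LYP-D3(BJ)/def2-SVP, in electronic energy, moves the barrier, counted from the reactant at its lowest located minimum, by 0.2 kcal/mol, which counts as about the same. For toluene, going from the gas phase to the SMD (solvation model based on density) continuum model of toluene at B3LYP-D3(BJ)/def2-SVP, in electronic energy, moves the barrier, counted from the reactant at its lowest located minimum, by 0.1 kcal/mol, which counts as about the same.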